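`C[S@:6](=[O:5])[CH2:9][CH2:1]CCl`

In this sulfoxide, sulfur S6 carries a methyl group, the oxygen O5 and the methylene carbon C9, and it is drawn with a defined configuration. C9 bears two hydrogens and is joined to C1, a second methylene carbon. C1 bears the hydrogen H1, one further hydrogen and a chloromethyl group, which places the chlorine on the carbon next to C1. The step as drawn is `C[S@:6](=[O:5])[CH2:9][CH2:1]CCl>>C[S:6][OH:5].ClC[CH:1]=[CH2:9]`. As drawn, from left to right, this step is a sulfoxide syn elimination.

The left side is the one neutral molecule `C[S@:6](=[O:5])[CH2:9][CH2:1]CCl`, and the right side holds two neutral molecules, `C[S:6][OH:5]` and `[CH2:9]=[CH:1]CCl`. Five bonds change among the named atoms. H1-C1 breaks, and the hydrogen H1 passes from carbon to oxygen, where H1-O5 forms. C9-S6 breaks, and this is the cut that parts the sulfur fragment from the carbon chain. C1-C9 rises to a double bond. The sulfur fragment leaves as a sulfenic acid: S6 now bears only the methyl group and O5, and O5 now bears the former H1. The link between sulfur and oxygen is drawn double on the left and single on the right. The carbon fragment leaves as allyl chloride, with its new double bond between C1 and C9. There C9 is a terminal methylene carbon, and C1 bears one hydrogen and the chloromethyl group. The chlorine stays on its carbon throughout the step.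

Barriers from the reactant at its lowest located minimum, in electronic energy, in the gas phase, on geometries optimised at B3LYP-D3(BJ)/def2-SVP. From B3LYP-D3(BJ)/def2-SVP to ωB97M-V/def2-TZVP this step's barrier goes from 24.4 kcal/mol to 35.8 kcal/mol: by +11.4 kcal/mol. Eight of ten of the 35 steps of its class computed alike show a move between +10.6 kcal/mol and +13.9 kcal/mol, with a median of +12.0 kcal/mol: this step lies inside that span. For a next step of this class computed alike: add the class's median to the barrier at B3LYP-D3(BJ)/def2-SVP and allow for 1.9 kcal/mol: in eight of ten or more of these steps the sum lay that near the barrier at ωB97M-V/def2-TZVP. On this step itself 24.4 kcal/mol with the median added gives 36.4 kcal/mol, 0.6 kcal/mol from the 35.8 kcal/mol at ωB97M-V/def2-TZVP: within that allowance; with nothing added the two barriers lie 11.4 kcal/mol apart; this step is itself among the 35 steps counted.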